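What surrounds the atoms that react in `N#CC[C@H]1C[C@@H:6]2[N:2]=[N:9][C@H:7]1[CH:3]=[N:8]2>>N#CC[C@H]1C[CH:6]=[N:8][CH:3]=[CH:7]1.[N:9]#[N:2]`? C7 carries C3, N9 and a ring carbon that holds the cyanomethyl group. C6 carries N8, N2 and a ring methylene. Three two-atom bridges link C6 and C7: N2 with N9, N8 with C3, and the methylene with the substituted carbon.

Which bonds change as drawn? Two bonds break, C7-N9 and N2-C6. The drawn products are dinitrogen and a six-membered ring that keeps the cyanomethyl group. In that ring C7-C3 and C6-N8 rise to double bonds, and N8-C3 drops to a single bond. In the departing molecule N9-N2 is drawn triple.

As drawn, from left to right, this step is a retro-Diels-Alder loss of dinitrogen from the bridged adduct of an azine and an alkene or allene.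

How high should the barrier be, and how far downhill should the step run? The forecaster pictured one concerted transition state with both breaking bonds stretched together. The forecaster judged the cyanomethyl group a spectator. The imine bridge should ease the loss of dinitrogen, because the forming azadiene would be polarised and the nitrogen lone pair would stabilise the transition state. The forecaster expected the step to run downhill from the release of dinitrogen, the opening of the bicycle and the new conjugation.

How high is the saddle point in the calculation? The level is ωB97M-V/def2-TZVP//B3LYP-D3(BJ)/def2-SVP in the gas phase, the energies are given in electronic energy and a barrier is counted from the reactant at its lowest located minimum, unless something else is named. The climb comes out as a barrier of 11.1 kcal/mol at ωB97M-V/def2-TZVP//B3LYP-D3(BJ)/def2-SVP in the gas phase, in electronic energy, above the reactant at its lowest located minimum. The blind forecast of 22.0 kcal/mol for the barrier in electronic energy above the reactant at its lowest located minimum at ωB97M-V/def2-TZVP//B3LYP-D3(BJ)/def2-SVP in the gas phase turned out 10.9 kcal/mol too high.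

Does that height depend on the level of theory? One set of structures, the saddle point and the minima on both sides as optimised at B3LYP-D3(BJ)/def2-SVP, gives a barrier in electronic energy above the reactant at its lowest located minimum in the gas phase of 7.8 kcal/mol at B3LYP-D3(BJ)/def2-SVP, 7.2 kcal/mol at B3LYP/6-31G(d), 12.7 kcal/mol at ωB97X-D/def2-SVP and 11.1 kcal/mol at ωB97M-V/def2-TZVP.

How far does each single-point level stand from the level of the geometry? Going from B3LYP-D3(BJ)/def2-SVP to B3LYP/6-31G(d)//B3LYP-D3(BJ)/def2-SVP, in electronic energy in the gas phase, moves the barrier, counted from the reactant at its lowest located minimum, by 0.6 kcal/mol: the two values count as about the same. Next, going from B3LYP-D3(BJ)/def2-SVP to ωB97X-D/def2-SVP//B3LYP-D3(BJ)/def2-SVP, in electronic energy in the gas phase, raises the barrier, counted from the reactant at its lowest located minimum, by 4.9 kcal/mol.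

Where does the step lead? The step has a -36.7 kcal/mol reaction energy at ωB97M-V/def2-TZVP//B3LYP-D3(BJ)/def2-SVP in the gas phase, in electronic energy, between the minima at the two ends of the path. It also has a -34.4 kcal/mol reaction energy at B3LYP-D3(BJ)/def2-SVP in the gas phase, in electronic energy, between the minima at the two ends of the path. The products reach a -34.8 kcal/mol reaction energy at ωB97M-V/def2-TZVP//B3LYP-D3(BJ)/def2-SVP in the gas phase, in electronic energy, between the separate, relaxed molecules of the two sides. The blind forecast of -55.0 kcal/mol for the reaction energy in electronic energy between the separate, relaxed molecules of the two sides at ωB97M-V/def2-TZVP//B3LYP-D3(BJ)/def2-SVP in the gas phase turned out 20.2 kcal/mol too low.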